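Student: How high is the barrier for opening `C[C@H:6]1[C@@H:1](N)[C@H:9]2N[C@:5]21C` to `C/C=C(/C)N/C=C\N`, and what does the saddle point look like?

Tutor: Let me begin with what a forecaster thought on seeing only the drawn structures. The forecaster pictured a ring opening of a four-membered carbon ring joined to a three-membered ring that holds nitrogen. It reasoned that a thermal opening of this kind would lack an easy route allowed by orbital symmetry. The forecaster therefore expected a single saddle point at which the two breaking bonds would be unequally stretched. It thought that C5-C9 should be the more stretched of the two, since it is the edge shared by both small rings. The forecaster argued that the radical centres made there would be supported by the neighbouring nitrogen, and that C5 would have a methyl group to help as well. For C1-C6 it expected a lesser stretch, since it mistakenly thought that this bond joined two ordinary secondary carbons; in fact C6 is tertiary and C1 carries a radical-stabilising amino group. On the energy, the forecaster reasoned that opening both rings should release much energy and pull the saddle point toward the reactant side. It also reasoned that the lack of an allowed route should keep the barrier up. Weighing these, the forecaster concluded that the transition state would be central.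

Now read the structures yourself, with labels: `C[C@H:6]1[C@@H:1](N)[C@H:9]2N[C@:5]21C>>C/[CH:6]=[C:5](/C)N/[CH:9]=[CH:1]\N`. The four reacting atoms C6, C1, C9 and C5 make up the four-membered ring of the reactant. C5-C9 breaks and C1-C6 breaks. C5-C6 rises to a double bond, and C9-C1 rises to a double bond. The nitrogen that bridges C5 and C9 keeps both of its bonds to carbon, so the product is an open chain with that nitrogen in the middle.

Next, the geometry. At the saddle point the calculation gives 2.07 Å for C5-C9 and 1.94 Å for C1-C6 at the transition state. A word on terms for what comes next: by bond order is meant the Wiberg bond order in the IAO basis, by charge the IAO charge, at B3LYP-D3(BJ)/def2-SVP on the data set's geometries. For the two breaking bonds the calculation gives a C5-C9 bond order of 0.41 at the transition state and a C1-C6 bond order of 0.56. The two bonds that become double show a C5-C6 bond order of 1.28 and a C9-C1 bond order of 1.24. On how far the breaking bonds have changed: the two breaking bonds have made 49% of their change in bond order on average.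

Now the energies, and a convention for them: barriers are counted from the reactant as the data set optimised it on its own; unless something else is named they are given in electronic energy, in the gas phase, at B3LYP-D3/TZVP. The RGD1 data set reports no path followed from this saddle point at a DFT level; it assigned the saddle point to this reaction with a trained classifier; the energies, at B3LYP-D3/TZVP, are the set's own, and the bond orders and charges are ours, at B3LYP-D3(BJ)/def2-SVP on the set's geometries. The data set lists this step in the opposite direction: the side told here as the reactant is the one that it lists as the product, and the barrier told here is counted from the data set's own energies of the saddle point and of that side. For the climb the calculation gives a barrier in electronic energy at B3LYP-D3/TZVP in the gas phase (above the reactant as the data set optimised it on its own) that comes to 42.8 kcal/mol. For the balance between the two sides it gives a reaction energy of -22.2 kcal/mol in electronic energy at B3LYP-D3/TZVP in the gas phase (between the molecules of the two sides, each as the data set optimised it on its own). The way back has a 65.0 kcal/mol reverse barrier in electronic energy at B3LYP-D3/TZVP in the gas phase (above the product as the data set optimised it on its own).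

That leaves the comparison, item by item. On the shared edge of the two rings: the blind forecast of 2.30 Å for C5-C9 at the transition state was 0.23 Å too long. On the other breaking bond: the forecast of 1.95 Å for C1-C6 was 0.01 Å too long, which counts as a hit. On the character of the saddle point: the blind forecast that the transition state would be central holds: this is a central transition state. On the height of the climb: the blind forecast of 32.0 kcal/mol for the barrier in electronic energy at B3LYP-D3/TZVP in the gas phase (above the reactant as the data set optimised it on its own) was 10.8 kcal/mol too low.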